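On the left of `C[C:5](O)=[O:4].[H]/N=[CH:7]\[CH:2]=O>>[H]/N=[CH:7]\[C:5](C)(O)[O:4][CH:2]=O`, acetic acid has a methyl group and a hydroxyl group on its carbonyl carbon C5, and the partner has an aldehyde carbon C2 bonded directly to the imine carbon C7, which carries the imine nitrogen with its hydrogen. The class of this step gathers steps that start from two molecules, drawn from a public data set and recomputed alike, in each of which, as here, a carbon-carbon bond forms, a carbon-oxygen bond forms, a carbon-carbon bond breaks and a carbon-oxygen double bond becomes a single bond. For the class it counts which bonds change and which of them share an atom, nothing else in the molecules; no member has more than 10 non-hydrogen atoms.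

Each molecule gives two atoms to the step: C5 and O4 are the two ends of the acid's carbon-oxygen double bond, and C7 and C2 are the two ends of the carbon-carbon single bond of the partner. That single bond, C2-C7, breaks. The new bond C5-C7 forms between the acid carbon and the imine carbon, the new bond O4-C2 forms between the acid's carbonyl oxygen and the aldehyde carbon, and C5-O4 drops to a single bond. At the saddle point the reacting atoms form a ring of four atoms. What is new in the product is a saturated C5 that bears the methyl group, the hydroxyl group, O4 and C7. O4 links C5 to C2, and C2, with its hydrogen and its double bond to oxygen, is now the carbon of a formate ester group.

Gas phase, electronic energies, barriers from the separated molecules; the geometries come from B3LYP-D3(BJ)/def2-SVP. Between M06-2X/def2-TZVP and ωB97M-V/def2-TZVP this step's barrier moves by +1.2 kcal/mol: from 67.0 kcal/mol to 68.2 kcal/mol. Over 73 steps of the class, computed alike, that change has a median of +0.9 kcal/mol; its middle eight tenths run from -0.5 kcal/mol to +1.5 kcal/mol: this step lies inside that span. Here the allowance outweighs the class's median move, +0.9 kcal/mol; for a next step of this class computed alike, add the class's median to its barrier at M06-2X/def2-TZVP and allow 1.4 kcal/mol either way for the barrier at ωB97M-V/def2-TZVP: of the steps counted, eight of ten or more bear that out. With nothing added this step's barriers at M06-2X/def2-TZVP and at ωB97M-V/def2-TZVP lie 1.2 kcal/mol apart; once the median is added the distance is 0.3 kcal/mol (the sum: 67.9 kcal/mol): within the allowance. This step is itself among the 73 steps counted.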